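A: Three drawn bonds change in `CC(C)[CH2:4][S:7][S@:9](C)=[O:1]>>CC(C)[CH:4]=[S:7].C[S:9][OH:1]`: H4-O1 forms, H4-C4 breaks and S7-S9 breaks.

B: What happens on the two fragments that come apart?

A: On one side, C4-S7 rises to a double bond. On the other, S9-O1 drops to a single bond, and O1 now carries the former H4.

B: Name the step.

A: As drawn, from left to right, this step is a syn elimination of a thiosulfinate over five centres, giving a thiocarbonyl compound and a sulfenic acid.

B: Where do the structures come from?

A: The saddle point and the minima on both sides were optimised at B3LYP-D3(BJ)/def2-SVP in gas phase. At the saddle point the reacting atoms H4, C4, S7, S9 and O1 form a ring of five atoms. Every other level here is a single point on those geometries.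

B: Then the questions are open. How high is the barrier at each level, and how far does each number stand from the one at the level of the geometry? And what does the reaction energy come to?

A: Start with the convention: energies are given in electronic energy at B3LYP-D3(BJ)/def2-SVP in the gas phase and a barrier is counted from the reactant at its lowest located minimum, unless something else is named. For this step the calculation gives a barrier of 17.0 kcal/mol at B3LYP-D3(BJ)/def2-SVP in the gas phase, in electronic energy, above the reactant at its lowest located minimum. Alongside it stands a reaction energy of 16.6 kcal/mol at B3LYP-D3(BJ)/def2-SVP in the gas phase, in electronic energy, between the separate, relaxed molecules of the two sides.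

B: Next, the same name with another basis set: what does B3LYP-D3(BJ)/6-31G(d) give on those geometries?

A: On those geometries the result is a barrier of 20.4 kcal/mol at B3LYP-D3(BJ)/6-31G(d)//B3LYP-D3(BJ)/def2-SVP in the gas phase, in electronic energy, above the reactant at its lowest located minimum. For the two sides it gives a reaction energy of 17.9 kcal/mol at B3LYP-D3(BJ)/6-31G(d)//B3LYP-D3(BJ)/def2-SVP in the gas phase, in electronic energy, between the separate, relaxed molecules of the two sides. Going from B3LYP-D3(BJ)/def2-SVP to B3LYP-D3(BJ)/6-31G(d)//B3LYP-D3(BJ)/def2-SVP, in electronic energy in the gas phase, raises the barrier, counted from the reactant at its lowest located minimum, by 3.4 kcal/mol.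

B: On to ωB97X-D/6-311+G(d,p). What stands there?

A: Here the saddle point carries a barrier of 21.9 kcal/mol at ωB97X-D/6-311+G(d,p)//B3LYP-D3(BJ)/def2-SVP in the gas phase, in electronic energy, above the reactant at its lowest located minimum. The two sides stand at a reaction energy of 10.8 kcal/mol at ωB97X-D/6-311+G(d,p)//B3LYP-D3(BJ)/def2-SVP in the gas phase, in electronic energy, between the separate, relaxed molecules of the two sides. Going from B3LYP-D3(BJ)/def2-SVP to ωB97X-D/6-311+G(d,p)//B3LYP-D3(BJ)/def2-SVP, in electronic energy in the gas phase, raises the barrier, counted from the reactant at its lowest located minimum, by 4.9 kcal/mol.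

B: And ωB97X-D/def2-TZVP, with its other basis set?

A: On the same geometries the answer is a barrier of 27.4 kcal/mol at ωB97X-D/def2-TZVP//B3LYP-D3(BJ)/def2-SVP in the gas phase, in electronic energy, above the reactant at its lowest located minimum. With it comes a reaction energy of 20.7 kcal/mol at ωB97X-D/def2-TZVP//B3LYP-D3(BJ)/def2-SVP in the gas phase, in electronic energy, between the separate, relaxed molecules of the two sides. Going from B3LYP-D3(BJ)/def2-SVP to ωB97X-D/def2-TZVP//B3LYP-D3(BJ)/def2-SVP, in electronic energy in the gas phase, raises the barrier, counted from the reactant at its lowest located minimum, by 10.4 kcal/mol.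

B: Two names are left. Begin with M06-2X/def2-TZVP.

A: The saddle point now carries a barrier of 25.3 kcal/mol at M06-2X/def2-TZVP//B3LYP-D3(BJ)/def2-SVP in the gas phase, in electronic energy, above the reactant at its lowest located minimum. For the two sides there is a reaction energy of 18.8 kcal/mol at M06-2X/def2-TZVP//B3LYP-D3(BJ)/def2-SVP in the gas phase, in electronic energy, between the separate, relaxed molecules of the two sides. Going from B3LYP-D3(BJ)/def2-SVP to M06-2X/def2-TZVP//B3LYP-D3(BJ)/def2-SVP, in electronic energy in the gas phase, raises the barrier, counted from the reactant at its lowest located minimum, by 8.3 kcal/mol.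

B: And ωB97M-V/def2-TZVP?

A: There the calculation arrives at a barrier of 27.2 kcal/mol at ωB97M-V/def2-TZVP//B3LYP-D3(BJ)/def2-SVP in the gas phase, in electronic energy, above the reactant at its lowest located minimum. Beside it stands a reaction energy of 20.1 kcal/mol at ωB97M-V/def2-TZVP//B3LYP-D3(BJ)/def2-SVP in the gas phase, in electronic energy, between the separate, relaxed molecules of the two sides. Going from B3LYP-D3(BJ)/def2-SVP to ωB97M-V/def2-TZVP//B3LYP-D3(BJ)/def2-SVP, in electronic energy in the gas phase, raises the barrier, counted from the reactant at its lowest located minimum, by 10.2 kcal/mol.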